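Which bonds have to be made and broken in `CN(C)C(=O)[C:7](=[CH2:8])[CH2:6][O:2][S@@:5](C)=O>>CN(C)C(=O)[C:7]([CH2:8][S@:5](C)(=O)=[O:2])=[CH2:6]`? C8-S5 has to form and C6-O2 has to break. As drawn, from left to right, this step is a [2,3] rearrangement of an allyl sulfinate to an allyl sulfone.

What else has to change, reading the two structures? In the reactant S5 carries a methyl group, a doubly bonded oxygen and O2, and O2 is tied to the methylene carbon C6. C7 bears the dimethylamide group and a double bond to the terminal carbon C8. In the product S5 is bonded to C8, and O2 is doubly bonded to S5. So C7-C6 rises to a double bond, C8-C7 drops to a single bond, and O2-S5 rises to a double bond.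

What is known of the top of the path? The saddle point and the minima on both sides were optimised at B3LYP-D3(BJ)/def2-SVP in the gas phase, and at that saddle point the reacting atoms S5, O2, C6, C7 and C8 form a ring of five atoms. Every other level here is a single point on those geometries.

A sceptic wants three things settled before trusting any figure. How high is the barrier? How much does that height depend on the level? Where does the product stand against the reactant? The setting, unless another is named: electronic energy, B3LYP-D3(BJ)/def2-SVP, the gas phase; a barrier is measured from the reactant at its lowest located minimum.

Start with the differences. Begin with the neighbour that shares the basis set. From B3LYP-D3(BJ)/def2-SVP to B3LYP/def2-SVP//B3LYP-D3(BJ)/def2-SVP the barrier, counted from the reactant at its lowest located minimum, moves by 0.3 kcal/mol, which counts as about the same; both barriers are in electronic energy in the gas phase. What does a change of basis set do, with the dispersion correction kept? From B3LYP-D3(BJ)/def2-SVP to B3LYP-D3(BJ)/6-31G(d)//B3LYP-D3(BJ)/def2-SVP the barrier, counted from the reactant at its lowest located minimum, falls by 3.2 kcal/mol; both barriers are in electronic energy in the gas phase. Does a different functional matter on that basis set? From B3LYP-D3(BJ)/def2-SVP to M06-2X/6-31G(d)//B3LYP-D3(BJ)/def2-SVP the barrier, counted from the reactant at its lowest located minimum, rises by 4.0 kcal/mol; both barriers are in electronic energy in the gas phase. Two levels remain, each with a functional and a basis set of its own. From B3LYP-D3(BJ)/def2-SVP to ωB97M-V/def2-TZVP//B3LYP-D3(BJ)/def2-SVP the barrier, counted from the reactant at its lowest located minimum, moves by 0.3 kcal/mol, which counts as about the same; both barriers are in electronic energy in the gas phase. The last of them needs checking as well. From B3LYP-D3(BJ)/def2-SVP to ωB97X-D/6-311+G(d,p)//B3LYP-D3(BJ)/def2-SVP the barrier, counted from the reactant at its lowest located minimum, rises by 2.3 kcal/mol; both barriers are in electronic energy in the gas phase.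

Differences alone leave the heights open. What are the barriers themselves? On the geometries optimised at B3LYP-D3(BJ)/def2-SVP, the saddle point's and those of the minima on both sides, the barrier in electronic energy above the reactant at its lowest located minimum in the gas phase comes to 32.1 kcal/mol at B3LYP-D3(BJ)/def2-SVP, 31.8 kcal/mol at B3LYP/def2-SVP, 28.9 kcal/mol at B3LYP-D3(BJ)/6-31G(d), 36.1 kcal/mol at M06-2X/6-31G(d), 31.8 kcal/mol at ωB97M-V/def2-TZVP and 34.4 kcal/mol at ωB97X-D/6-311+G(d,p).

Now the other end of the path. Where does the product stand against the reactant, level by level, in the same order? The calculation begins with a -0.5 kcal/mol reaction energy in electronic energy between the reactant and the product, each at its lowest located minimum at B3LYP-D3(BJ)/def2-SVP in the gas phase. Next stands a 0.3 kcal/mol reaction energy in electronic energy between the reactant and the product, each at its lowest located minimum at B3LYP/def2-SVP//B3LYP-D3(BJ)/def2-SVP in the gas phase. Then comes a -5.4 kcal/mol reaction energy in electronic energy between the reactant and the product, each at its lowest located minimum at B3LYP-D3(BJ)/6-31G(d)//B3LYP-D3(BJ)/def2-SVP in the gas phase. After that the step carries a -4.0 kcal/mol reaction energy in electronic energy between the reactant and the product, each at its lowest located minimum at M06-2X/6-31G(d)//B3LYP-D3(BJ)/def2-SVP in the gas phase. The fifth entry is a -15.2 kcal/mol reaction energy in electronic energy between the reactant and the product, each at its lowest located minimum at ωB97M-V/def2-TZVP//B3LYP-D3(BJ)/def2-SVP in the gas phase. The sixth is a -6.2 kcal/mol reaction energy in electronic energy between the reactant and the product, each at its lowest located minimum at ωB97X-D/6-311+G(d,p)//B3LYP-D3(BJ)/def2-SVP in the gas phase.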